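Which bonds have to be made and broken in `CC[C@:9]1(C2CCCC2)[CH2:5][C:8](=O)[O:2]1>>CC[C:9](C1CCCC1)=[O:2].O=[C:8]=[CH2:5]`?

The step drawn here, read from left to right, is a [2+2] cycloreversion of a beta-lactone to a ketene and a carbonyl compound. Two bonds break, C5-C9 and O2-C8, and no bond between two separate atoms is made. The reactant, `CC[C@:9]1(C2CCCC2)[CH2:5][C:8](=O)[O:2]1`, is a beta-lactone whose ring has four atoms: O2, C8, C5 and C9. C8 is the carbonyl carbon of the lactone. It bears its carbonyl oxygen outside the ring and is joined to the ring oxygen O2 and to the methylene carbon C5. C9 is bonded to O2 and C5 in the ring, and outside the ring it carries an ethyl group and a cyclopentyl group; it is the one stereocentre drawn. With C5-C9 and O2-C8 broken, the ring is open and two molecules stand apart. In one of them, C9-O2 rises to a double bond. This is the ketone `CC[C:9](=[O:2])C1CCCC1`, whose carbonyl carbon C9 bears the ethyl and cyclopentyl groups and is no longer a stereocentre. In the other, C5-C8 rises to a double bond. This is ketene, `[CH2:5]=[C:8]=O`, in which C8 carries the carbonyl oxygen and C5 carries two hydrogens.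

The level is B3LYP-D3(BJ)/def2-SVP throughout, and the kind of energy is electronic; the structures are the gas-phase ones throughout, and a solvent model is laid on them in single-point calculations; a barrier is counted from the reactant at its lowest located minimum. This step's barrier stands at 51.1 kcal/mol in a conductor-like polarizable continuum model of acetonitrile and at 51.2 kcal/mol in the SMD (solvation model based on density) continuum model of acetonitrile: the change of model shifts the barrier by +0.1 kcal/mol. Across the 167 steps counted in this class, the same change of model shifts the barrier by +0.5 kcal/mol in the median, and by +0.3 kcal/mol to +0.8 kcal/mol in eight of ten; this step belongs to those counted and lies below that span. Should a further step of the class come up, the estimate of the barrier in the SMD model of acetonitrile is the value in the conductor-like model of acetonitrile plus 0.5 kcal/mol, the margin being 0.3 kcal/mol, the span's greatest distance from the median; the margin tells how well the one model's barrier can stand in for the other's, nothing on either model's accuracy; with 0.3 kcal/mol of margin on 0.5 kcal/mol, eight cases of ten share the sign of the shift, while its size runs from +0.3 kcal/mol to +0.8 kcal/mol. Worked through for this step, 51.1 kcal/mol plus 0.5 kcal/mol equals 51.6 kcal/mol; the barrier computed in the SMD model of acetonitrile is 51.2 kcal/mol, a distance of 0.4 kcal/mol, outside the margin; had nothing been added, only 0.1 kcal/mol would lie between the two: this step is served better without the rule.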